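`c1ccc([N-:1][N+:9]#[CH:5])cc1.C[CH:4]=[O:2]`

As a synthetic chemist I start with what is on the drawing. One partner is a chain of three atoms, N1, N9 and C5. N1 carries the phenyl ring and the formal negative charge, N9 carries the formal positive charge and has no group of its own, and C5 bears one hydrogen. The other partner is a two-carbon aldehyde: C4 bears a methyl group and a hydrogen, and O2 is the carbonyl oxygen on C4.

The step as drawn is `c1ccc([N-:1][N+:9]#[CH:5])cc1.C[CH:4]=[O:2]>>C[C@@H:4]1[N:1](c2ccccc2)[N:9]=[CH:5][O:2]1`. As drawn, from left to right, this step is a 1,3-dipolar cycloaddition of a nitrile imine to a carbonyl group.

Two bonds form, C5-O2 and N1-C4. O2-C4 drops to a single bond. C5-N9 is drawn triple on the left and double on the right. The new ring as drawn has five members, with the methyl group on C4 and the phenyl ring on N1, and C5 keeps its hydrogen. C4 now carries four different groups: methyl, hydrogen, O2 and N1. O2 has two single bonds in the ring, one to C4 and one to C5. Neither formal charge remains in the drawing of the ring.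

What I want from the calculation is plain: a height for the climb, a place for the top on the path, and a measure of how far the new bonds have come there. For the numbers, the level is B3LYP-D3(BJ)/def2-SVP in the gas phase and the energies are given in electronic energy, unless something else is named; a barrier is counted from the complex of the two partners. The bond orders are of Wiberg's kind, in the IAO basis.

Take C5 and O2, and N1 and C4: 25% into the stretch of the path in which the bonds change, the electronic energy at B3LYP-D3(BJ)/def2-SVP in the gas phase stands at 8.0 kcal/mol above the complex of the two partners; C5-O2 is 2.21 Å long (bond order 0.15), N1-C4 is 2.32 Å long (0.18).

Where does the transition state lie? The transition state lies at 37% of the stretch of the path in which the bonds change.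

How high does that top stand? The climb comes out as a barrier in electronic energy above the complex of the two partners at B3LYP-D3(BJ)/def2-SVP in the gas phase that comes to 9.1 kcal/mol. Beside it stands a barrier in electronic energy above the complex of the two partners at ωB97M-V/def2-TZVP//B3LYP-D3(BJ)/def2-SVP in the gas phase that comes to 10.2 kcal/mol.

How far have C5-O2 and N1-C4 come there, as a pair? The two forming bonds have made 25% of their change in bond order at the transition state, on average: by that measure (under 40% early, over 60% late) it is early; where it lies on the way, in per cent of the stretch, is another measure. The path has a single stage.

Now C5-O2 and N1-C4 again: 50% into the stretch of the path in which the bonds change, the electronic energy at B3LYP-D3(BJ)/def2-SVP in the gas phase stands at 6.7 kcal/mol above the complex of the two partners; C5-O2 is 1.87 Å long (bond order 0.46), N1-C4 is 2.13 Å long (0.40).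

At 50% of that stretch the path is not yet at its end: the energy there lies 53.1 kcal/mol above the minimum at the product end of the path. The calculation gives a -46.4 kcal/mol reaction energy in electronic energy between the minima at the two ends of the path at B3LYP-D3(BJ)/def2-SVP in the gas phase.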